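Start with the groups on the reacting atoms, and you can read them straight off this drawing: `C/[C:2](O)=[C:3](/N)N[C:5](N)=[O:6]>>C[C:2]1(O)[O:6][C:5]2(N)N[C:3]21N`. The steps of one class all share one pattern of changing bonds between the same elements; in this step a carbon-carbon bond forms, a carbon-oxygen bond forms, a carbon-carbon double bond becomes a single bond and a carbon-oxygen double bond becomes a single bond; the members are steps that start from one molecule, taken from a public data set and computed anew. Membership goes by the changing bonds and by which of them share an atom, not by what else the molecule bears; the largest member has 9 non-hydrogen atoms. What do you see on C2? A methyl group and a hydroxyl group, and a double bond that joins C2 to C3. And on C3? An amino group and a nitrogen that links C3 to C5. C5 carries a further amino group and a double bond to O6, which makes it the carbonyl carbon of a urea unit. You are looking at an open-chain molecule, an enol and an enamine in one, with that urea unit hanging from C3. How far apart are the atoms that must bond? C3 and C5 are separated by the linking nitrogen alone, while C2 and O6 have C3, that nitrogen and C5 between them. Now the changes: C5-C3 forms, C2-O6 forms, C3-C2 drops to a single bond, and C5-O6 drops to a single bond. What is new in the product? You get two rings that share the C5-C3 bond: one of four atoms, namely C2, O6, C5 and C3, and one of three atoms, namely C3, C5 and the linking nitrogen. C2, C3 and C5 each now bear four single bonds, and O6 is an ether oxygen between C2 and C5. Both barriers are electronic energies in the gas phase, counted from the minimum at the reactant end of the path, on geometries from B3LYP-D3(BJ)/def2-SVP. Between M06-2X/def2-TZVP and ωB97M-V/def2-TZVP this step's barrier moves by -1.3 kcal/mol: from 78.4 kcal/mol to 77.1 kcal/mol. That move has a median of -1.8 kcal/mol in its class (118 steps computed alike) and runs from -2.7 kcal/mol to -0.7 kcal/mol in eight of ten: this step lies inside that span. What carries over to a next step computed alike is the barrier at M06-2X/def2-TZVP plus the class's median, with an allowance of 1.1 kcal/mol, as an estimate of the barrier at ωB97M-V/def2-TZVP: it held in eight of ten or more of these steps. Left as it stands, this step's 78.4 kcal/mol at M06-2X/def2-TZVP lies 1.3 kcal/mol from its barrier at ωB97M-V/def2-TZVP; the class's median added gives a sum of 76.6 kcal/mol, 0.5 kcal/mol away: within the allowance. The 118 steps counted include this step.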